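The groups on and next to the reacting atoms can be read off the reaction as drawn, `COc1ccc([C:3](=[CH2:8])[CH2:5][O:1][C:9](OC)=[S:2])cc1>>COc1ccc([C:3]([CH2:8][S:2][C:9](OC)=[O:1])=[CH2:5])cc1`. The step drawn here, read from left to right, is a concerted [3,3] rearrangement of an O-allylic thiono compound to the S-allylic thiolo compound.

What does the reactant carry at its reacting atoms? C3 is an alkene carbon: it bears a phenyl ring with a methoxy group in the para position, a double bond to the terminal methylene C8, and a single bond to the methylene C5. C5 carries O1, and O1 is joined to C9. C9 holds three groups: O1, a methoxy group and the sulfur S2, which is doubly bonded to C9 and has no other neighbour. C8 bears two hydrogens beside its bond to C3.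

Which bonds change? Two bonds are drawn as made or lost: S2-C8 forms and O1-C5 breaks. Along the chains between them, in the same step, C9-O1 rises to a double bond, S2-C9 drops to a single bond, C5-C3 rises to a double bond and C3-C8 drops to a single bond. At the saddle point O1, C5, C3, C8, S2 and C9 form a ring of six atoms, a chair.

What is new in the product, `[CH2:5]=[C:3]([CH2:8][S:2][C:9](=[O:1])OC)c1ccc(OC)cc1`? Sulfur now bridges C9 and the methylene C8, O1 is now a carbonyl oxygen, and C5 is now the terminal methylene of the alkene.

The geometries come from B3LYP-D3(BJ)/def2-SVP; the barriers, electronic energies in the gas phase, count from the reactant at its lowest located minimum. Between B3LYP/def2-SVP and B3LYP-D3(BJ)/def2-SVP this step's barrier moves by -3.5 kcal/mol: from 29.3 kcal/mol to 25.8 kcal/mol. Its class, 201 steps computed alike, has a median of -2.2 kcal/mol for that change, with eight of ten from -3.5 kcal/mol to -1.0 kcal/mol: this step lies at the lower edge of that span. What carries over to a next step computed alike is the barrier at B3LYP/def2-SVP plus the class's median, with an allowance of 1.3 kcal/mol, as an estimate of the barrier at B3LYP-D3(BJ)/def2-SVP: it held in eight of ten or more of these steps. Taken as it is, this step's barrier at B3LYP/def2-SVP misses the one at B3LYP-D3(BJ)/def2-SVP by 3.5 kcal/mol; with the median added the sum reads 27.1 kcal/mol and misses by 1.3 kcal/mol: within the allowance. This step is itself among the 201 steps counted.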